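In `FC(F)(F)[C:8]([CH2:6][O:2][CH:9]=[CH2:1])=[CH2:5]` the oxygen O2 links two unsaturated fragments. On one side it carries a vinyl group, C9 doubly bonded to the terminal methylene C1. On the other side it is bonded to the methylene C6, which is attached to C8; C8 bears the trifluoromethyl group and is doubly bonded to the terminal methylene C5. The chain C1, C9, O2, C6, C8, C5 thus holds six atoms with a double bond at each end and a single bond, O2-C6, in its middle. The product `FC(F)(F)[C:8](=[CH2:6])[CH2:5][CH2:1][CH:9]=[O:2]` shows what becomes of this chain. C1-C5 forms between the two methylene ends, and O2-C6 breaks. C9-O2 rises to a double bond, which gives the aldehyde group, and C6-C8 rises to a double bond, which leaves C8 with a new terminal methylene and with its trifluoromethyl group untouched. C1-C9 drops to a single bond, and C8-C5 drops to a single bond. At the saddle point the reacting atoms form a ring of six atoms in a chair shape. This saddle point and the minima on both sides of it were optimised at B3LYP-D3(BJ)/def2-SVP in the gas phase; every other level enters as a single point on those structures.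

Two questions are open. How high does the saddle point lie above the reactant, and what does each of the other levels make of that height? As a convention for what comes next, energies are given in electronic energy at B3LYP-D3(BJ)/def2-SVP in the gas phase, unless something else is named, and a barrier is counted from the reactant at its lowest located minimum. For the rearrangement of the allyl vinyl ether, with the saddle point and the minima on both sides kept as optimised at B3LYP-D3(BJ)/def2-SVP, the barrier in electronic energy above the reactant at its lowest located minimum in the gas phase comes to 27.4 kcal/mol at B3LYP-D3(BJ)/def2-SVP, 26.4 kcal/mol at B3LYP-D3(BJ)/def2-TZVP, 31.5 kcal/mol at M06-2X/6-311+G(d,p), 31.1 kcal/mol at M06-2X/6-31G(d), 31.6 kcal/mol at ωB97M-V/def2-TZVP and 33.1 kcal/mol at ωB97X-D/def2-SVP.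

The other side of the step is the aldehyde. At the geometry's own level the calculation finds a reaction energy of -18.0 kcal/mol in electronic energy between the separate, relaxed molecules of the two sides at B3LYP-D3(BJ)/def2-SVP in the gas phase. The same molecules give a reaction energy of -17.4 kcal/mol in electronic energy between the separate, relaxed molecules of the two sides at B3LYP-D3(BJ)/def2-TZVP//B3LYP-D3(BJ)/def2-SVP in the gas phase. Next in the list of levels stands a reaction energy of -17.0 kcal/mol in electronic energy between the separate, relaxed molecules of the two sides at M06-2X/6-311+G(d,p)//B3LYP-D3(BJ)/def2-SVP in the gas phase. Its companion yields a reaction energy of -17.5 kcal/mol in electronic energy between the separate, relaxed molecules of the two sides at M06-2X/6-31G(d)//B3LYP-D3(BJ)/def2-SVP in the gas phase. Then comes a reaction energy of -18.0 kcal/mol in electronic energy between the separate, relaxed molecules of the two sides at ωB97M-V/def2-TZVP//B3LYP-D3(BJ)/def2-SVP in the gas phase. The list closes with a reaction energy of -19.6 kcal/mol in electronic energy between the separate, relaxed molecules of the two sides at ωB97X-D/def2-SVP//B3LYP-D3(BJ)/def2-SVP in the gas phase.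

How far does each barrier stand from that of the geometry's own level? Set against B3LYP-D3(BJ)/def2-SVP, B3LYP-D3(BJ)/def2-TZVP//B3LYP-D3(BJ)/def2-SVP moves the barrier, counted from the reactant at its lowest located minimum, by 0.9 kcal/mol, which counts as about the same, both in electronic energy in the gas phase. Set against B3LYP-D3(BJ)/def2-SVP, M06-2X/6-311+G(d,p)//B3LYP-D3(BJ)/def2-SVP raises the barrier, counted from the reactant at its lowest located minimum, by 4.1 kcal/mol, both in electronic energy in the gas phase. Set against B3LYP-D3(BJ)/def2-SVP, M06-2X/6-31G(d)//B3LYP-D3(BJ)/def2-SVP raises the barrier, counted from the reactant at its lowest located minimum, by 3.7 kcal/mol, both in electronic energy in the gas phase. Set against B3LYP-D3(BJ)/def2-SVP, ωB97M-V/def2-TZVP//B3LYP-D3(BJ)/def2-SVP raises the barrier, counted from the reactant at its lowest located minimum, by 4.2 kcal/mol, both in electronic energy in the gas phase. Set against B3LYP-D3(BJ)/def2-SVP, ωB97X-D/def2-SVP//B3LYP-D3(BJ)/def2-SVP raises the barrier, counted from the reactant at its lowest located minimum, by 5.7 kcal/mol, both in electronic energy in the gas phase.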